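The bonds to be made and broken are named by the atom labels of the reaction `C[C:4]1=[N+:7]([O-:5])CCC1.FC(F)(F)[N:6]=[CH2:9]>>C[C@@:4]12CCC[N:7]1[O:5][CH2:9][N:6]2C(F)(F)F`. The step drawn here, read from left to right, is a 1,3-dipolar cycloaddition of a nitrone to an imine. Two bonds form, C4-N6 and O5-C9. C4-N7 drops to a single bond, and N6-C9 drops to a single bond; the atoms of each pair stay joined. The left side holds two molecules. The nitrone is a five-membered ring built from C4, N7 and three methylene carbons. Its C4 bears a methyl group and is double-bonded to N7, which carries a formal positive charge and is bonded to O5, the atom with the formal negative charge. The imine is an open chain: its methylene end, C9, is double-bonded to N6, and N6 bears the trifluoromethyl group. The right side holds one bicyclic molecule without formal charges. Its new five-membered ring runs through C4, N6, C9, O5 and N7, and it shares the C4-N7 bond with the ring of the nitrone. C4 is now bonded to the methyl group, a ring methylene carbon, N7 and N6, and the product is drawn with a defined configuration at this atom. C9 is a methylene carbon between O5 and N6. The geometries come from B3LYP-D3(BJ)/def2-SVP and stay the same at both levels; all energies are electronic energies in the gas phase; reaction energies are differences between the separate, relaxed molecules of the two sides. For this step the calculation gives a reaction energy of -24.3 kcal/mol at B3LYP-D3(BJ)/def2-SVP and of -14.9 kcal/mol at B3LYP-D3(BJ)/def2-TZVP; the shift is +9.4 kcal/mol. Within the class, over 73 counted steps, the same change of level shifts the reaction energy by +7.7 kcal/mol in the median, by +6.9 kcal/mol to +9.6 kcal/mol in eight of ten; this step is among those counted and lies inside that span. On a further step of the class, the class's rule gives that step's reaction energy at B3LYP-D3(BJ)/def2-TZVP as the one at B3LYP-D3(BJ)/def2-SVP plus 7.7 kcal/mol; 1.9 kcal/mol is the margin, as far as that span reaches from the median; what the margin covers is the shift's spread among the counted steps, not the error of either level. This step by the rule: -24.3 kcal/mol plus 7.7 kcal/mol comes to -16.6 kcal/mol, where B3LYP-D3(BJ)/def2-TZVP gives -14.9 kcal/mol; the two values lie 1.7 kcal/mol apart, inside the margin. For steps of this kind the more reliable ωB97M-V/def2-TZVP puts the reaction energy about 11 kcal/mol lower than B3LYP-D3(BJ)/def2-TZVP does, which would make it about -26 kcal/mol for this step.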